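The forecaster thought first of how costly separated charges should be in the gas phase. The reaction in question, with labels on the reacting atoms, is `CC(C)(C)O[C@@:2](Oc1ccccc1)([N@@H+:5](CCNc1ccccc1)Cc1ccc2c(N)nccc2c1)[O-:8].c1ccc[nH:9][c:3]1=[O:6]>>O([C@@:2]([N:5](CCNc1ccccc1)Cc1ccc2c(c1)ccnc2N)([OH:8])Oc1ccccc1)C(C)(C)C.[c:3]1(cccc[n:9]1)[OH:6]`. The change drawn is a proton relay through 2-pyridone which converts a zwitterionic tetrahedral adduct into the neutral one. In the substrate N5 carries H5 and a positive charge, while O8 carries a negative charge, and both atoms sit on C2, which also bears a tert-butoxy group and a phenoxy group. In the pyridone H9 sits on the ring nitrogen N9, and O6 is double-bonded to C3. As drawn, O8-H9 and H5-O6 form, while N5-H5 and N9-H9 break.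

The forecaster reasoned that the adduct should be a shallow, high-lying species held up mainly by its contacts with the pyridone. It reasoned that the phenoxy and tert-butoxy groups should weaken the alkoxide somewhat and make the ammonium more acidic. It judged O8 to be the strongest base present even so. The forecaster pictured a cyclic transition state, concerted but asynchronous. It argued that O8 should be a much stronger base than the neutral carbonyl oxygen O6. The transfer of H9 should therefore come first. N9-H9 was expected to be stretched in the reactant and to be stretched further at the saddle point. H5 was expected to remain closer to N5 or near the midpoint, and that should leave the forming H5-O6 contact open. The forecaster thought that polarisation of the pyridone should pull H5 along as H9 departs. The forecaster concluded that the barrier should mostly reflect reorganisation of the ring of weak contacts between the two molecules. It argued that zero-point and thermal corrections should bring the figure down further because the stretching modes of the moving protons should be lost at the transition state.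

What the calculation found can now be taken item by item. The source of both energies and geometries is a neural network potential, OrbMol v2. Throughout, the scale is gas-phase free energy (298 K, 1 atm, low modes treated after Grimme), from the path's first minimum; at the start of the path the molecules lie together as a single complex. For this step the calculation arrives at a barrier that comes to 3.6 kcal/mol. The blind guess of 3.0 kcal/mol for the barrier came out 0.6 kcal/mol too low. The same energies also yield a -0.3 kcal/mol reaction energy between the path's two minima, where the products stay together as one complex. The barrier is counted from one arrangement and conformer of the partners, and a lower one is not ruled out.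

The geometries come next. Wiberg bond orders were taken from GFN2-xTB. The reactant shows N5-H5 at 1.05 Å at the path's start and N9-H9 measuring 1.04 Å at the reactant end of the path. The two new bonds come out with O8-H9 at 0.99 Å at the path's product end and H5-O6 measuring 0.99 Å at the product end of the path. Turning to the saddle point, the substrate side has an O8-H9 bond order of 0.52 at the saddle, an N5-H5 bond order of 0.64 and a C2-O8 bond order of 1.12. The pyridone side has an N9-H9 bond order of 0.34, an H5-O6 bond order of 0.25 and an O6-C3 bond order of 1.37. In lengths, the substrate side shows O8-H9 measuring 1.14 Å in the transition state and N5-H5 measuring 1.13 Å at the saddle. On the pyridone side the calculation returns N9-H9 measuring 1.36 Å at the saddle. The forecast of 1.25 Å for N9-H9 lay 0.11 Å too short. At O6 the computed structure has H5-O6 measuring 1.41 Å in the transition state. The forecast of 1.35 Å for H5-O6 proved 0.06 Å too short. The potential aims to copy ωB97M-V in def2-TZVPD. To agree with DFT on like steps, the energy of the saddle point was lowered by three tenths of a kcal/mol.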